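The forecaster could see the structures, the bonds that change, the level and the medium, and it could see no number of the calculation. So what stood in front of it was this step: `c1ccc(C/[CH:4]=[S+:6]/[O-:3])cc1.CC(=O)[C:5]#[CH:8]>>CC(=O)[C:5]1=[CH:8][C@@H:4](Cc2ccccc2)[S:6][O:3]1`. As drawn, from left to right, this step is a 1,3-dipolar cycloaddition of a sulfine (a thiocarbonyl oxide) to an alkyne. Here partner A is `[O-:3]/[S+:6]=[CH:4]/Cc1ccccc1`, which bears O3, C4 and S6, and partner B is `[CH:8]#[C:5]C(C)=O`, which bears C5 and C8.

What can be read off the drawing is limited. In partner A, C4 carries a benzyl group and is doubly bonded to S6, and S6 carries O3. In partner B, C5 carries the acetyl group and is triply bonded to the terminal C8. C4-C8 forms and O3-C5 forms, and a five-membered ring closes through C4, S6, O3, C5 and C8. As drawn, the product has a double bond between C5 and C8, and S6 is singly bonded to C4 and to O3. Three things remain to be known: the height of the barrier, the lengths of the new bonds at the saddle point, and the position of that saddle point on the path.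

The forecaster reasoned that C4 would be the nucleophilic end of the dipole. It reasoned that the acetyl group on C5 would make C8 the electrophilic position. C4 should therefore reach toward C8 first, and O3 should still be rather far from C5 at the saddle point. The forecaster argued that a ketone on the alkyne and a reactive dipole should give a small frontier gap and a barrier below what an unactivated alkyne would demand. It thought the step strongly exothermic because two sigma bonds form, and it concluded that the transition state should be early. The forecaster guessed a height for the barrier and a distance for each forming bond.

Is there a single saddle point to speak of at all? The calculation finds a single imaginary frequency of 400i cm-1, and the path has a single stage.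

How far apart do the reacting atoms stand there? The optimised structure has a C4-C8 distance of 2.09 Å at the transition state; the forecast of 2.20 Å for C4-C8 came out 0.11 Å too long, which counts as a hit. Its second new contact comes with an O3-C5 distance of 2.35 Å. The forecast of 2.60 Å for O3-C5 came out 0.25 Å too long. For scale, the finished ring has a C4-C8 distance of 1.51 Å at the product end of the path and an O3-C5 distance of 1.36 Å.

A distance alone says little about what the electrons are doing, so a second measure is needed. The bond orders are of Wiberg's kind, in the IAO basis and the charges are IAO charges, at B3LYP-D3(BJ)/def2-SVP. The saddle point carries a C4-C8 bond order of 0.42 at the transition state and an O3-C5 bond order of 0.21. Set against the whole change, C4-C8 has made 41% of its change in bond order, and O3-C5 has made 20% of its change in bond order. On average the two forming bonds stand at 30% of their change in bond order. The blind forecast that the transition state would be early holds: the transition state is early.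

What about the two new bonds relative to each other? Along the path C4-C8 changes before O3-C5, with a synchronicity of 0.65 at the transition state. Of the stretching of the two forming bonds in the imaginary mode, C4-C8 makes up 77%. Among the bonds already present in the partners, the same structure shows a C4-S6 bond order of 1.30 at the transition state, a C8-C5 bond order of 2.44 and an O3-S6 bond order of 1.19.

Does charge pass from one partner to the other on the way up? The saddle point has a net charge of 0.01 e on partner A at the transition state and a net charge of -0.01 e on partner B at the transition state. And which pair of frontier orbitals lies closer? Here the gap from the HOMO of partner B to the LUMO of partner A at B3LYP-D3(BJ)/def2-SVP, 5.3 eV, is larger than the gap from the HOMO of partner A to the LUMO of partner B at B3LYP-D3(BJ)/def2-SVP, 4.9 eV.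

Now the energies, and a convention has to be fixed before any of them means anything: barriers are counted from the separated molecules; unless something else is named they are given in electronic energy with zero-point energy, in the gas phase, at B3LYP-D3(BJ)/def2-TZVP//B3LYP-D3(BJ)/def2-SVP. Where does the path end? The step has a -46.4 kcal/mol reaction energy in electronic energy with zero-point energy between the separate, relaxed molecules of the two sides at B3LYP-D3(BJ)/def2-TZVP//B3LYP-D3(BJ)/def2-SVP in the gas phase. What is paid at the saddle point, and what is earned back there? The 14.0 kcal/mol of electronic energy to distort partner A, the 8.2 kcal/mol of electronic energy to distort partner B and the electronic interaction energy of -16.3 kcal/mol between them add up to the barrier of 5.9 kcal/mol in electronic energy above the separated molecules at B3LYP-D3(BJ)/def2-SVP in the gas phase.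

What does a surrounding medium do to that height? Going from the gas phase to the SMD (solvation model based on density) continuum model of toluene at B3LYP-D3(BJ)/def2-SVP, in electronic energy, raises the barrier, counted from the separated molecules, by 1.4 kcal/mol. For the other medium, going from the gas phase to the SMD (solvation model based on density) continuum model of acetonitrile at B3LYP-D3(BJ)/def2-SVP, in electronic energy, raises the barrier, counted from the separated molecules, by 2.0 kcal/mol.

One question is left for a sceptic: how much of the height depends on the method? Across the methods tried, the barrier in electronic energy with zero-point energy above the separated molecules in the gas phase, always with the saddle point and the minima on both sides as optimised at B3LYP-D3(BJ)/def2-SVP, comes to 6.8 kcal/mol at B3LYP-D3(BJ)/def2-SVP, 12.7 kcal/mol at M06-2X/6-311+G(d,p), 6.2 kcal/mol at PBE0-D3(BJ)/def2-SVP, 12.1 kcal/mol at ωB97X-D/def2-SVP and 14.2 kcal/mol at B3LYP-D3(BJ)/def2-TZVP. The blind forecast of 14.0 kcal/mol for the barrier in electronic energy with zero-point energy above the separated molecules at B3LYP-D3(BJ)/def2-TZVP//B3LYP-D3(BJ)/def2-SVP in the gas phase came out 0.2 kcal/mol too low, which counts as a hit.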